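Question: for the cleavage of `C[C:2]1(C)[C:5](=N)[C:3](C)(C)[C:7]1=O` into `CC(C)=C=O` and `CC(C)=C=N`, how does the computed barrier depend on the level of theory at which the energy is evaluated?

Answer. Two ring bonds have to go: C2-C5 breaks and C3-C7 breaks. Written with its labels, the reactant is `C[C:2]1(C)[C:7](=O)[C:3](C)(C)[C:5]1=N`. It is a ring of four carbon atoms. C2 and C3 each carry two methyl groups, C7 carries the carbonyl oxygen, and C5 carries the imine nitrogen. The two bonds named lie opposite each other in this ring, so cutting them divides the molecule into two fragments. One fragment keeps C2 and C7, the other keeps C3 and C5. In the drawn products C2-C7 rises to a double bond, and C3-C5 rises to a double bond as well. This gives `C[C:2](C)=[C:7]=O` and `C[C:3](C)=[C:5]=N`, each with two cumulated double bonds. At the saddle point the reacting atoms form a ring of four atoms.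

The saddle point and the minima on both sides of it were optimised at B3LYP-D3(BJ)/def2-SVP in the gas phase. Every other level enters as a single-point energy on those geometries. What remains open is this: how high is the barrier at the level of the geometries, and by how much does each of the two other levels shift it?

A convention is needed before any energy appears: what follows is electronic energy at B3LYP-D3(BJ)/def2-SVP in the gas phase wherever nothing else is named, with each barrier counted from the minimum at the reactant end of the path.

The shifts come before the absolute values. For the second level, set against B3LYP-D3(BJ)/def2-SVP, M06-2X/def2-TZVP//B3LYP-D3(BJ)/def2-SVP raises the barrier, counted from the minimum at the reactant end of the path, by 2.7 kcal/mol, both in electronic energy in the gas phase. For the third level, set against B3LYP-D3(BJ)/def2-SVP, ωB97M-V/def2-TZVP//B3LYP-D3(BJ)/def2-SVP raises the barrier, counted from the minimum at the reactant end of the path, by 7.1 kcal/mol, both in electronic energy in the gas phase.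

Now the barriers themselves, in the same order of levels: on the geometries optimised at B3LYP-D3(BJ)/def2-SVP, the saddle point's and those of the minima on both sides, the barrier in electronic energy above the minimum at the reactant end of the path in the gas phase comes to 52.1 kcal/mol at B3LYP-D3(BJ)/def2-SVP, 54.8 kcal/mol at M06-2X/def2-TZVP and 59.3 kcal/mol at ωB97M-V/def2-TZVP.

The reaction energies are a separate matter, since they compare the two end minima of the path. The level of the geometries yields a reaction energy of 30.2 kcal/mol in electronic energy between the minima at the two ends of the path at B3LYP-D3(BJ)/def2-SVP in the gas phase. The second level yields a reaction energy of 28.5 kcal/mol in electronic energy between the minima at the two ends of the path at M06-2X/def2-TZVP//B3LYP-D3(BJ)/def2-SVP in the gas phase. The third level yields a reaction energy of 33.3 kcal/mol in electronic energy between the minima at the two ends of the path at ωB97M-V/def2-TZVP//B3LYP-D3(BJ)/def2-SVP in the gas phase.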